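The ring to keep in view is the one the reacting atoms form at the saddle point, five atoms in all, in this reaction: `[CH:6]#[N+:4][O-:3].O=C1CC[CH:9]=[C:8]1Br>>O=C1CC[C@@H:9]2[CH:6]=[N:4][O:3][C@:8]12Br`. Going round it: C6, N4, O3, C8, C9, and back to C6. Three of those atoms come from `[CH:6]#[N+:4][O-:3]`, a chain of carbon, nitrogen and oxygen with one hydrogen on C6. C6 is triply bonded to N4, N4 carries a formal plus, and O3 carries a formal minus. The other two atoms come from `O=C1CC[CH:9]=[C:8]1Br`, a ring of five carbons with a ketone group in it. C8 and C9 are the two alkene carbons of that ring. C8 is bonded to the carbonyl carbon and bears the bromine; C9 bears a hydrogen and is bonded to a methylene carbon.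

Now pair up the ends. The chain offers C6 and O3, the alkene offers C8 and C9, and the drawn product `O=C1CC[C@@H:9]2[CH:6]=[N:4][O:3][C@:8]12Br` has C6 bonded to C9 and O3 bonded to C8. So the oxygen goes onto the carbon that carries the bromine. In the product C8 is bonded to bromine, O3, C9 and the carbonyl carbon, and it has no hydrogen. Two bonds form in the same step. The formal charges on N4 and O3 are gone in the product, where N4 is doubly bonded to C6 and singly bonded to O3. The two rings of the product share C9-C8, and C8 and C9 are both stereocentres as drawn. All atoms of the two reactants stay in the product, and the ketone group and the two methylene carbons take no part in the bond changes. How high is this saddle point?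

Energies are electronic, at B3LYP-D3(BJ)/def2-SVP; the barrier is counted from the complex of the two partners; each number in a solvent rests on single points at the gas-phase geometries and is set against the gas phase; 0.5 kcal/mol or less counts as about the same. For this step the calculation finds a barrier of 18.1 kcal/mol in the gas phase. With the conductor-like model, acetonitrile lowers the barrier by 2.5 kcal/mol; toluene lowers it by 1.1 kcal/mol. C6 and C9 each keep their hydrogen across the step. With SMD, acetonitrile lowers the barrier by 2.5 kcal/mol; toluene lowers it by 0.7 kcal/mol. The conductor-like model and SMD lie within 0.5 kcal/mol of each other in the barrier, for each solvent. The bromine stays on C8 across the step. By charge is meant the IAO charge. The labelled atoms are C6, N4 and O3 of the chain and C8 and C9 of the alkene: C6-C9 and O3-C8 form, C6-N4 drops to a double bond, C9-C8 drops to a single bond, and N4-O3 is drawn single on both sides. The labelled atoms bear 0.18 e less charge, whatever its sign, at the transition state than at the reactant end of the path. Take 100 steps computed alike whose labelled atoms bear over 0.10 e less charge, signs aside, at the transition state: acetonitrile in the conductor-like model lowers the barrier in 31 of them, leaves it about the same in 36 and raises it in 33; this step is among the 31 with the lower barrier; in SMD acetonitrile lowers this step's barrier.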